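`FC(F)(F)[C:5]1=[C:7](Br)[C@@H:8]2CC[C@H:6]1[C:9]2=[O:1]`

One group changes: the bromine on C7 of the bromo member, `[O:1]=[C:9]1[C@H:8]2CC[C@@H:6]1[C:5](C(F)(F)F)=[C:7]2Br`, gives way to a 4-chlorophenyl ring in the 4-chlorophenyl member, `[O:1]=[C:9]1[C@H:6]2CC[C@@H:8]1[C:7](c1ccc(Cl)cc1)=[C:5]2C(F)(F)F`. Everything else stays the same in both bridged ketones: the trifluoromethyl group on C5, the double bond C7-C5, and the carbonyl carbon C9 that links C6 and C8. The reaction, drawn for the bromo member, is `FC(F)(F)[C:5]1=[C:7](Br)[C@@H:8]2CC[C@H:6]1[C:9]2=[O:1]>>[O+:1]#[C-:9].FC(F)(F)[C:5]1=[CH:6]CC[CH:8]=[C:7]1Br`. C9 leaves with O1 as carbon monoxide. C8-C9 and C6-C9 break, C8-C7 and C5-C6 rise to double bonds, C9-O1 rises to a triple bond, and C7-C5 drops to a single bond. The product ring has six atoms and two double bonds.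

Where does the change sit? C7 neither gains nor loses a bond, though two of its ring bonds change order. C7 is joined directly to C8, one of the two carbons that give up C9. C6 is joined to C5, and C5 to C7.

That leaves some open questions. How high is the barrier with each group? Does a group beside C8 make C8-C9 behave differently from C6-C9? Where does each step end?

The level is ωB97M-V/def2-TZVP//B3LYP-D3(BJ)/def2-SVP in the gas phase and the energies are given in electronic energy, unless something else is named; a barrier is counted from the reactant at its lowest located minimum. In the calculation, from the bromo member to the 4-chlorophenyl member the barrier in electronic energy above the reactant at its lowest located minimum at ωB97M-V/def2-TZVP//B3LYP-D3(BJ)/def2-SVP in the gas phase goes up by 1.6 kcal/mol, from 37.3 kcal/mol to 38.9 kcal/mol.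

Now to each transition state. The charges are IAO charges and the bond orders are of Wiberg's kind, in the IAO basis, at B3LYP-D3(BJ)/def2-SVP. Take the bromo member and the bond beside the changed group, C8-C9, set against C6-C9: C8-C9 and C6-C9 are about equally far along at the transition state of the bromo member. With the ring on C7, the same two bonds give this result: C8-C9 and C6-C9 are about equally far along at the transition state of the 4-chlorophenyl member. Where on the path does this point lie? The transition state is central in both members.

What about the reacting atoms and the evenness of the change? The two members are about the same in the mean share of their change in bond order that the two breaking bonds have made, the charge on C8, the charge on C6, the charge on C9 and the synchronicity, all at the transition state.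

At the end of the step, with carbon monoxide gone, the reaction energy in electronic energy between the separate, relaxed molecules of the two sides at ωB97M-V/def2-TZVP//B3LYP-D3(BJ)/def2-SVP in the gas phase for the bromo member, 7.2 kcal/mol, and that for the 4-chlorophenyl member, 8.2 kcal/mol, are about the same.

Last, the two barriers once more: the barrier in electronic energy above the reactant at its lowest located minimum at B3LYP-D3(BJ)/def2-SVP in the gas phase for the bromo member, 34.8 kcal/mol, is lower than that for the 4-chlorophenyl member, 36.3 kcal/mol.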